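How high is the barrier of this step in two kinds of calculation, and what should I allow for on a next step of its kind?

Start with the groups on the reacting atoms in `C/[C:3](N)=[N:8]/[CH2:7][NH:2]C>>C[C:3](N)([N:8]=[CH2:7])[NH:2]C`: C3 carries a methyl group and an amino group, N2 carries a methyl group and one hydrogen, and C7 carries two hydrogens. In this step, as in every member of its class, a carbon-nitrogen bond forms, a carbon-nitrogen bond breaks, a carbon-nitrogen single bond becomes a double bond and a carbon-nitrogen double bond becomes a single bond; the members are steps that start from one molecule, all from a public data set and recomputed here. The sorting looks at the changing bonds and at which of them share an atom, at nothing beyond in the molecule; the members hold up to 10 non-hydrogen atoms.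

The reactant is an amidine whose imine nitrogen N8 bears a side chain: N8 is joined to the methylene carbon C7, and C7 is joined to N2, and the reacting atoms run as an open chain from C3 through N8 and C7 to N2. In this step N2-C3 forms, C7-N2 breaks, C3-N8 drops to a single bond, and C7-N8 rises to a double bond. At the saddle point the reacting atoms form a ring of four atoms. What is new in the product, `[CH2:7]=[N:8][C:3](C)(N)[NH:2]C`, is the methylene end C7 double-bonded to N8, and the N2-C3 bond, which gives C3 four single bonds, to its methyl group, its amino group, N8 and N2.

Both barriers are electronic energies in the gas phase, counted from the minimum at the reactant end of the path, on geometries from B3LYP-D3(BJ)/def2-SVP. -1.3 kcal/mol: by so much this step's barrier moves from M06-2X/def2-TZVP, 69.1 kcal/mol, to ωB97M-V/def2-TZVP, 67.8 kcal/mol. Over 116 steps of the class, computed alike, that change has a median of -1.6 kcal/mol; its middle eight tenths run from -2.4 kcal/mol to -0.6 kcal/mol: this step lies inside that span. The barrier at ωB97M-V/def2-TZVP of a next step computed alike is estimated by its barrier at M06-2X/def2-TZVP with the class's median added, give or take 1.0 kcal/mol: eight of ten or more of the counted steps lay inside. Left as it stands, this step's 69.1 kcal/mol at M06-2X/def2-TZVP lies 1.3 kcal/mol from its barrier at ωB97M-V/def2-TZVP; the sum with the median, 67.5 kcal/mol, is 0.3 kcal/mol off, within the allowance. This step is one of the 116 steps counted.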